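In the nitrone `C/[N+:1]([O-:9])=[CH:6]/c1ccc(F)cc1`, a methyl group sits on N1 and a para-fluorophenyl group on C6, which also bears one hydrogen; N1 carries a formal positive charge and O9 a formal negative charge. In the alkene `C1[CH:5]=[CH:2]1`, C5 and C2 are joined by the double bond, each bears one hydrogen, and a methylene group bonded to both closes a three-membered ring. The reaction as drawn is `C/[N+:1]([O-:9])=[CH:6]/c1ccc(F)cc1.C1[CH:5]=[CH:2]1>>C[N:1]1[O:9][C@H:2]2C[C@H:5]2[C@H:6]1c1ccc(F)cc1`. The step drawn here, read from left to right, is a 1,3-dipolar cycloaddition of a nitrone to an alkene. Two bonds form: C6-C5 links the nitrone carbon to one alkene carbon, and O9-C2 links the nitrone oxygen to the other. C6-N1 drops to a single bond, and C5-C2 drops to a single bond. The product `C[N:1]1[O:9][C@H:2]2C[C@H:5]2[C@H:6]1c1ccc(F)cc1` contains a new five-membered ring of N1, O9, C2, C5 and C6, which shares C5-C2 with the three-membered ring. N1 and O9 bear no formal charge in it, and C2, C5 and C6 are stereocentres. The two barriers are taken from the separated molecules; one level serves throughout, B3LYP-D3(BJ)/def2-SVP in the gas phase, for geometries and harmonic frequencies too; in this class two molecules meet at the saddle point. A barrier with zero-point energy is the electronic barrier plus the change in the energy that vibrations retain at absolute zero. This step has an electronic barrier of 4.4 kcal/mol; with zero-point energy it stands at 5.6 kcal/mol: a correction of +1.2 kcal/mol. In the 319 steps counted for this class the median correction is +1.6 kcal/mol, four in five from +1.2 kcal/mol to +1.9 kcal/mol; this step's correction lies at the lower end of that range. An estimate for a further step of the class: its electronic barrier and 1.6 kcal/mol on top, give or take 0.4 kcal/mol; at least four counted steps in five bear that out. Applied here the rule yields 6.0 kcal/mol, the calculation 5.6 kcal/mol; that leaves 0.4 kcal/mol, which is inside the margin.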